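What is the barrier of the step `[Cl:8][c:7]1n(c(nc1CO)CCCC)Cc1ccc(cc1)-c1c(C(O)=O)cccn1.C([NH2:9])CC>>C(CCc1n(Cc2ccc(cc2)-c2ncccc2C(O)=O)[c:7](c(n1)CO)[NH2+:9]CCC)C.[Cl-:8]`, and what does that number depend on? C7-N9 forms and C7-Cl8 breaks. The step is an attack by a neutral amine at a heteroaryl carbon that carries chlorine. In the reactants C7 is a ring carbon that bears Cl8, and N9 is the neutral nitrogen of the propylamine, with two hydrogens. In the product N9 keeps both hydrogens, is bonded to C7 and carries a positive formal charge, and Cl8 stands apart as chloride with a negative charge. The other groups of the substrate are the same on both sides of the arrow: the butyl chain, the hydroxymethyl group, the benzyl link and the pyridine ring with its carboxylic acid.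

How high does the barrier lie, to which kind of energy does the number belong, and from which zero is it counted? An energy needs its convention: counting starts at the separate molecules, in gas-phase electronic energy, unless said otherwise. Both energies and geometries were produced by a neural network potential named OrbMol v2. The calculation gives the step a 32.9 kcal/mol barrier, in electronic energy, above the separate molecules. The path was followed from one starting conformer.

The treatment of low modes after Grimme places each vibration's entropy between that of a harmonic oscillator and that of a free rotor, the softer the vibration the closer to the rotor, and leaves zero-point energy and enthalpy harmonic. Which value does free energy give? In free energy (low modes treated after Grimme, 1 atm and 298 K), the barrier counted from the separated molecules lies 15.0 kcal/mol above its value in electronic energy. Computed in this kind of energy, this step has a 47.9 kcal/mol barrier, in free energy, above the separate molecules.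

From where is the barrier counted? The electronic barrier is 9.2 kcal/mol higher from the complex of the two partners than from the separated molecules. The same saddle point also carries a 42.1 kcal/mol barrier, in electronic energy, above the complex of the two partners. Beside it stands a 43.4 kcal/mol barrier, in free energy, above the complex of the two partners.

Where does the step lead? This step has a -11.3 kcal/mol reaction energy, in electronic energy, between the path's two minima, where the products lie together as an ion pair (a count that starts at the reactant complex). The potential was trained to match ωB97M-V with def2-TZVPD. A fit to DFT on similar steps lowered the energy of the saddle point by three tenths of a kcal/mol.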